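Before I weigh anything out, I look at what each partner carries: `C/[C:1](CC#N)=[S+:6]\[O-:9].COC(=O)[CH:7]=[CH2:4]>>COC(=O)[C@@H:7]1[C@@:1](C)(CC#N)[S:6][O:9][CH2:4]1`. On the left, C1 bears a methyl group and a cyanomethyl group and is double-bonded to S6. S6 carries a formal plus charge and holds O9, which carries a formal minus charge. In the alkene, C7 bears the ester group and C4 is the methylene end. On the right, C1 is bonded to C7 and O9 to C4, so a five-membered ring has closed through C1, S6, O9, C4 and C7. Two new bonds form, C1-C7 and O9-C4, while C1-S6 and C7-C4 each drop to a single bond. The ester group ends up on the ring carbon next to C1, which now holds the methyl and cyanomethyl groups.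

As drawn, from left to right, this step is a 1,3-dipolar cycloaddition of a sulfine (a thiocarbonyl oxide) to an alkene.

The transition state and the minima on both sides were optimised at B3LYP-D3(BJ)/def2-SVP, and every other level is a single point on those geometries. In the transition state, which is exo and has the ester carbonyl s-trans to the C7-C4 double bond, the reacting atoms form a ring of five atoms. How high is the barrier to closing this ring? How far does that number differ from level to level? And how much energy does the step give back at each level?

The level is B3LYP-D3(BJ)/def2-SVP in the gas phase and the energies are given in electronic energy, unless something else is named; a barrier is counted from the separated molecules.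

Take the single points one at a time. To begin with, going from B3LYP-D3(BJ)/def2-SVP to M06-2X/6-31G(d)//B3LYP-D3(BJ)/def2-SVP, in electronic energy in the gas phase, raises the barrier, counted from the separated molecules, by 2.7 kcal/mol. Next, going from B3LYP-D3(BJ)/def2-SVP to PBE0-D3(BJ)/def2-SVP//B3LYP-D3(BJ)/def2-SVP, in electronic energy in the gas phase, moves the barrier, counted from the separated molecules, by 0.0 kcal/mol, which counts as about the same. Then going from B3LYP-D3(BJ)/def2-SVP to PBE0-D3(BJ)/def2-TZVP//B3LYP-D3(BJ)/def2-SVP, in electronic energy in the gas phase, raises the barrier, counted from the separated molecules, by 8.5 kcal/mol. For the last of the four, going from B3LYP-D3(BJ)/def2-SVP to ωB97X-D/6-311+G(d,p)//B3LYP-D3(BJ)/def2-SVP, in electronic energy in the gas phase, raises the barrier, counted from the separated molecules, by 8.6 kcal/mol.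

As for the height of the climb itself, on the geometries optimised at B3LYP-D3(BJ)/def2-SVP, the saddle point's and those of the minima on both sides, the barrier in electronic energy above the separated molecules in the gas phase comes to 8.6 kcal/mol at B3LYP-D3(BJ)/def2-SVP, 11.3 kcal/mol at M06-2X/6-31G(d), 8.6 kcal/mol at PBE0-D3(BJ)/def2-SVP, 17.1 kcal/mol at PBE0-D3(BJ)/def2-TZVP and 17.2 kcal/mol at ωB97X-D/6-311+G(d,p).

Now the energy of the whole step. The calculation has a reaction energy of -39.0 kcal/mol in electronic energy between the separate, relaxed molecules of the two sides at B3LYP-D3(BJ)/def2-SVP in the gas phase. Next comes a reaction energy of -47.2 kcal/mol in electronic energy between the separate, relaxed molecules of the two sides at M06-2X/6-31G(d)//B3LYP-D3(BJ)/def2-SVP in the gas phase. Beside that stands a reaction energy of -45.7 kcal/mol in electronic energy between the separate, relaxed molecules of the two sides at PBE0-D3(BJ)/def2-SVP//B3LYP-D3(BJ)/def2-SVP in the gas phase. Then comes a reaction energy of -29.7 kcal/mol in electronic energy between the separate, relaxed molecules of the two sides at PBE0-D3(BJ)/def2-TZVP//B3LYP-D3(BJ)/def2-SVP in the gas phase. The last single point brings a reaction energy of -37.5 kcal/mol in electronic energy between the separate, relaxed molecules of the two sides at ωB97X-D/6-311+G(d,p)//B3LYP-D3(BJ)/def2-SVP in the gas phase. Outside that comparison, ωB97M-V/def2-TZVP, which benchmarks usually find more accurate, gives this step a barrier of 20.2 kcal/mol and a reaction energy of -31.2 kcal/mol on the same geometries.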